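How high does the barrier stand when the nitrogen of an amide swings around against its carbonyl carbon? Start with the drawings, and take the first one, case A: `C1N(C)C[CH2:2][N:6]([CH2:5]C1)[C:3]([C@@H:4]1C[C@H](CN1C(NCc1ccc(C(=O)N2c3ccsc3CCCC2)cc1Cl)=O)OC)=[O:1]`. Then take the second one, case B: `s1c(c(c2c(C)c(nnc12)C)N)C(NC1[CH2:10][N:7]([CH2:8]1)[C:11]([c:12]1ccncc1)=[O:9])=O`. Each shows a rotation around the carbon-nitrogen bond of a tertiary amide. Every number in these notes comes from one method, used on both molecules. The origin of both geometries and energies is OrbMol v2 (a neural network potential). At the moving part the drawings share a core: a carbonyl carbon holding one oxygen and bonded to a nitrogen that sits in a ring and carries three bonds to carbon.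

The surroundings are where they part. In case A, C3 holds O1, and N6 sits in a diazepane ring with a methyl group on its other nitrogen. From N6, C2 reaches that methylated nitrogen through a single further carbon, and C5 reaches it through a pair of them. The third bond at C3 goes to C4, a saturated carbon of a pyrrolidine ring whose own nitrogen bears a urea. In case B, C11 holds O9, and N7 sits in an azetidine ring made of C8, C10 and a carbon bearing a second amide. The third bond at C11 goes to C12, an aromatic carbon of a pyridine ring. The potential stands in for ωB97M-V/def2-TZVPD.

Now the motion, case A first. I follow it by tracking which ring carbon faces the carbonyl oxygen. C5 and C2 of case A trade places: C5 is on the side of O1 at the start, C2 at the end. A turn about C4-C3 of case A comes with the motion. C3-N6 of case A reads 1.43 Å in the transition structure, against 1.36 Å at the start and 1.36 Å at the end. The scale is gas-phase electronic energy, from the starting minimum. The calculated path crosses a saddle point 18.7 kcal/mol above the start for case A. A single starting conformer stands behind each barrier. The end of case A lies 2.1 kcal/mol above the start.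

Case B gets the same walk-through. At the start C10 of case B stands on the side of O9, and at the end C8 does. The drawing makes C10 and C8 of case B equivalent: the two ends differ only in how the rest is folded. A turn about C11-C12 of case B comes with the motion. C11-N7 of case B goes from 1.36 Å at the start to 1.43 Å in the transition structure and to 1.36 Å at the end. The calculated path here crosses a barrier of 13.3 kcal/mol for case B. The end of case B lies at 0.7 kcal/mol against the start, which counts as level. One way over the top was found for each molecule, and more may exist.

Now set the two tops next to each other. Case B passes over a barrier 5.4 kcal/mol lower than that of case A. Before I pin that on anything, I look back at the drawings: the ring on nitrogen, the neighbour on the carbonyl carbon and everything beyond them all change from one to the other. These are different molecules, so a gap in barrier need not come from the axis alone.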